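I have the step in front of me: `C/[N:2]=[N+:7](\C)[N-:9]c1ccc(Br)cc1.Br[C:4]#[CH:3]>>C[N:2]1[N:7](C)[N:9](c2ccc(Br)cc2)[C:4](Br)=[CH:3]1`.

The forecaster thought that the two ends of the nitrogen chain would behave differently. I set that thought aside for a moment and read the drawing. The step drawn here, read from left to right, is a 1,3-dipolar cycloaddition of an azimine to an alkyne. Partner A is `C/[N:2]=[N+:7](\C)[N-:9]c1ccc(Br)cc1`, which bears N2, N7 and N9, and partner B is `[CH:3]#[C:4]Br`, which bears C3 and C4.

In partner A, N7 sits in the middle and bears the formal positive charge. N7 also bears a methyl group. N2 bears a methyl group and is double-bonded to N7. N9 bears the formal negative charge and a para-bromophenyl ring. In partner B, a triple bond joins C3 and C4. C4 bears bromine and C3 bears hydrogen. Two bonds form, N2-C3 and N9-C4. The product ring holds five atoms: N2, N7, N9, C4 and C3. The drawn product has a double bond between C3 and C4, and the N2-N7 double bond has dropped to a single bond. That is all the drawing gives me, and I commit to it before any number.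

Now the forecaster's line of thought. It reasoned that N9 would be the more nucleophilic end, given its formal negative charge. It judged that the para-bromophenyl group should drain some of that charge. The forecaster thought that bromine would make C4 the more electrophilic carbon. It argued that N9 and C4 would make a matched pair. It expected N9-C4 to run ahead and N2-C3 to trail at the saddle point. Both new bonds should still be long there. The forecaster reasoned that bending the linear alkyne would cost energy. It thought that disturbing the delocalized dipole would cost energy too. It judged that this polarized, halogen-activated alkyne should react somewhat more easily than an unactivated partner. The forecaster concluded that partial, uneven bond growth would make the transition state central.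

From here on I take only computed values. I go to the saddle point and start with the bond to the hydrogen-bearing carbon. The optimised structure has N2-C3 at 2.03 Å at the transition state. The forecast of 2.40 Å for N2-C3 was 0.37 Å too long.

Next comes the bond to the brominated carbon. In the same structure I find N9-C4 at 2.34 Å. The forecast of 2.10 Å for N9-C4 was 0.24 Å too short.

I want the finished bonds for comparison, so I turn to the other end of the path. There the calculation has N2-C3 at 1.39 Å at the product end of the path and N9-C4 at 1.43 Å.

Lengths give me one measure. I need a second one for the position on the path. Charges are IAO charges and bond orders are Wiberg bond orders in the IAO basis, at B3LYP-D3(BJ)/def2-SVP. At the saddle point I read an N2-C3 bond order of 0.39 at the transition state and an N9-C4 bond order of 0.24. The remaining bonds of the reacting ring carry an N2-N7 bond order of 1.27, a C3-C4 bond order of 2.44 and an N7-N9 bond order of 1.30.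

How far has each new bond come? N2-C3 has covered 34% of the way to its product bond order. N9-C4 has covered 24% of the way to its product bond order. The forecast that N9-C4 would run ahead does not hold: N2-C3 leads. On average the two forming bonds stand at 29% of their change in bond order. The blind forecast that the transition state would be central does not hold: this is an early transition state.

What about the path as a whole? The path runs in one stage.

Now the energies, and I fix the convention first. Barriers are counted from the complex of the two partners; unless something else is named they are given in free energy (harmonic, 1 M), in the gas phase, at ωB97M-V/def2-TZVP//B3LYP-D3(BJ)/def2-SVP.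

I begin with the frontier orbitals. Partner A has the HOMO of partner A at -5.5 eV at B3LYP-D3(BJ)/def2-SVP and the LUMO of partner A at -1.6 eV at B3LYP-D3(BJ)/def2-SVP. Partner B has the HOMO of partner B at -7.4 eV at B3LYP-D3(BJ)/def2-SVP and the LUMO of partner B at 0.0 eV at B3LYP-D3(BJ)/def2-SVP. The gap from the HOMO of partner B to the LUMO of partner A at B3LYP-D3(BJ)/def2-SVP, 5.8 eV, is larger than the gap from the HOMO of partner A to the LUMO of partner B at B3LYP-D3(BJ)/def2-SVP, 5.5 eV.

Then the step from end to end. Across it the calculation gives a reaction energy of -42.7 kcal/mol in free energy (harmonic, 1 M) between the minima at the two ends of the path at ωB97M-V/def2-TZVP//B3LYP-D3(BJ)/def2-SVP in the gas phase.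

One more question comes before the barrier itself. What does a continuum medium do? Going from the gas phase to the SMD (solvation model based on density) continuum model of toluene at B3LYP-D3(BJ)/def2-SVP, in electronic energy, moves the barrier, counted from the separated molecules, by 0.0 kcal/mol, which counts as about the same. Going from the gas phase to a conductor-like polarizable continuum model of acetonitrile at B3LYP-D3(BJ)/def2-SVP, in electronic energy, raises the barrier, counted from the separated molecules, by 1.8 kcal/mol.

Last, the height of the climb. Keeping the structures of the saddle point and of the minima on both sides as B3LYP-D3(BJ)/def2-SVP gave them, the barrier in free energy (harmonic, 1 M) above the complex of the two partners in the gas phase is 20.6 kcal/mol at B3LYP-D3(BJ)/def2-SVP, 22.1 kcal/mol at B3LYP/6-31G(d), 21.4 kcal/mol at M06-2X/6-31G(d), 25.6 kcal/mol at ωB97X-D/def2-TZVP and 23.4 kcal/mol at ωB97M-V/def2-TZVP. The blind forecast of 27.0 kcal/mol for the barrier in free energy (harmonic, 1 M) above the complex of the two partners at ωB97M-V/def2-TZVP//B3LYP-D3(BJ)/def2-SVP in the gas phase was 3.6 kcal/mol too high.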